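A: The forecaster had the structures, the bonds that change, the level and the medium in front of it, and it had no number of the calculation.

B: Then put the structures in front of me as well.

A: Here is the step as drawn, with labels on the reacting atoms: `FC(F)(F)C(F)(F)[C:1](=[CH2:8])[CH2:4][CH2:9][C:5](C(F)(F)C(F)(F)F)=[CH2:2]>>FC(F)(F)C(F)(F)[C:1]([CH2:8][CH2:2][C:5](C(F)(F)C(F)(F)F)=[CH2:9])=[CH2:4]`.

B: Read it for me from the left.

A: C8 is double-bonded to C1, and C2 is double-bonded to C5. C1 and C5 each carry a pentafluoroethyl group. C4 and C9 are the two methylene carbons between them, so the reacting atoms run as a chain of six: C8, C1, C4, C9, C5, C2. As drawn, from left to right, this step is a Cope rearrangement. The molecules on the two sides of this step are the same, though atoms have changed places: the step is degenerate.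

B: Which bonds change as drawn?

A: C4-C9 breaks, and a new bond C8-C2 closes. C8-C1 drops to a single bond, and C5-C2 drops to a single bond. C1-C4 rises to a double bond, and C9-C5 rises to a double bond.

B: What did the forecaster make of a step with identical sides?

A: The forecaster reasoned that reactant and product were identical in energy and structure. It concluded that the transition state must sit at the midpoint of the path by symmetry. It expected C4-C9 and C8-C2 to be equal in length there.

B: And what role did the groups on C1 and C5 get?

A: The forecaster pictured C1 and C5 as the carbons that would bear radical character at the saddle point. It argued that substituents able to stabilize unpaired electron density would pull the structure tighter than in the unsubstituted hexadiene. The forecaster thought that the perfluoroalkyl groups should do this to some degree, though it was probably mistaken to count them as radical stabilizers: such groups are usually about neutral or slightly destabilizing on a radical carbon.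

B: So what did it commit to?

A: It expected a barrier somewhat under that of the bare parent, two shortened partial bonds and a central transition state.

B: Now the calculation. Start with the geometry. What shape does the saddle point have?

A: A chair: the six atoms of the ring lie roughly as in the chair form of cyclohexane.

B: How long is the bond that is going?

A: On the breaking side the calculation places C4-C9 at 1.55 Å at the reactant end of the path, then C4-C9 at 1.87 Å at the transition state. The forecast of 1.85 Å for C4-C9 was 0.02 Å too short, which counts as a hit.

B: And the bond that closes?

A: Seen from the other side, the path has C8-C2 at 1.55 Å at the product end of the path, then C8-C2 at 1.86 Å at the transition state. The forecast of 1.85 Å for C8-C2 was 0.01 Å too short, which counts as a hit. Side by side, C8-C2 at the transition state, 1.86 Å, and C4-C9, 1.87 Å, are about the same.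

B: What scale do you use for the bonding at that point?

A: For this part, the charges are IAO charges and the bond orders are of Wiberg's kind, in the IAO basis, at B3LYP-D3(BJ)/def2-SVP. The saddle point carries a C8-C2 bond order of 0.61 at the transition state and a C4-C9 bond order of 0.60.

B: And the bonds next to them in the ring?

A: One pair shows a C8-C1 bond order of 1.32 and a C5-C2 bond order of 1.32. The other pair shows a C1-C4 bond order of 1.33 and a C9-C5 bond order of 1.33.

B: What happens to the charge at the methylene ends that join?

A: The computed structures have C8 with a charge of -0.26 e at the reactant end of the path, then C8 with a charge of -0.24 e at the transition state. The partner carbon has C2 with a charge of -0.26 e at the reactant end of the path, then C2 with a charge of -0.24 e at the transition state.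

B: Where does that leave the saddle point on the path?

A: Taking the step as a whole, along the path the bonds change in one stage. In numbers, the two forming and breaking bonds have made 50% of their change in bond order on average at the transition state. The blind forecast that the transition state would be central holds: the saddle point is central.

B: That leaves the energy. On what footing do you give it?

A: The footing is this: what follows is enthalpy at ωB97M-V/def2-TZVP on geometries from B3LYP-D3(BJ)/def2-SVP in the gas phase, with each barrier counted from the minimum at the reactant end of the path, wherever nothing else is named. Between the two sides the calculation has a reaction energy of 0.0 kcal/mol at ωB97M-V/def2-TZVP//B3LYP-D3(BJ)/def2-SVP in the gas phase, in enthalpy, between the minima at the two ends of the path.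

B: And how high is the climb to the saddle point?

A: The climb comes out as a barrier of 30.7 kcal/mol at ωB97M-V/def2-TZVP//B3LYP-D3(BJ)/def2-SVP in the gas phase, in enthalpy, above the minimum at the reactant end of the path. The blind forecast of 31.0 kcal/mol for the barrier in enthalpy above the minimum at the reactant end of the path at ωB97M-V/def2-TZVP//B3LYP-D3(BJ)/def2-SVP in the gas phase was 0.3 kcal/mol too high, which counts as a hit.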